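`[CH2:2]=[CH:3][CH:5]=[CH2:9].Clc1ccccc1[CH:1]=[O:6]`

We have two bonds to make, C2-C1 and C9-O6, and we write them beside the drawing of the step: `[CH2:2]=[CH:3][CH:5]=[CH2:9].Clc1ccccc1[CH:1]=[O:6]>>Clc1ccccc1[C@H:1]1[CH2:2][CH:3]=[CH:5][CH2:9][O:6]1`. No bond breaks outright in this drawing. C1-O6 drops to a single bond. C2-C3 drops to a single bond, and so does C5-C9, while C3-C5 rises to a double bond. C1 is the aldehyde carbon, and it carries the benzene ring, with the chlorine on the neighbouring ring carbon. The product holds a six-membered ring made of O6, C1, C2, C3, C5 and C9.

As drawn, from left to right, this step is a hetero-Diels-Alder reaction of a diene with a heterodienophile.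

We locate the saddle point and the minima on both sides at B3LYP-D3(BJ)/def2-SVP. At the saddle point the reacting atoms form a ring of six atoms, and its shape is endo. Every other level here is a single point on those geometries. How high is the barrier at the level of the geometries? What does each further level give, and how far does each number stand from the first one?

For the numbers, here the level is B3LYP-D3(BJ)/def2-SVP in the gas phase, energies are told in electronic energy and a barrier is measured from the separated molecules, save where something else is named. The saddle point sits at a barrier that comes to 18.1 kcal/mol above the separated molecules, in electronic energy at B3LYP-D3(BJ)/def2-SVP in the gas phase. We change the basis set, and on the same geometries we obtain a barrier that comes to 17.7 kcal/mol above the separated molecules, in electronic energy at B3LYP-D3(BJ)/6-31G(d)//B3LYP-D3(BJ)/def2-SVP in the gas phase. Next on the board, with a different functional and a different basis set, we write a barrier that comes to 21.3 kcal/mol above the separated molecules, in electronic energy at M06-2X/6-311+G(d,p)//B3LYP-D3(BJ)/def2-SVP in the gas phase.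

Now we look at the two ends of the step. The calculation at the level of the geometries has a reaction energy that comes to -24.7 kcal/mol between the separate, relaxed molecules of the two sides, in electronic energy at B3LYP-D3(BJ)/def2-SVP in the gas phase. On the same geometries, with the changed basis set, we obtain a reaction energy that comes to -24.3 kcal/mol between the separate, relaxed molecules of the two sides, in electronic energy at B3LYP-D3(BJ)/6-31G(d)//B3LYP-D3(BJ)/def2-SVP in the gas phase. For the last level we write down a reaction energy that comes to -27.7 kcal/mol between the separate, relaxed molecules of the two sides, in electronic energy at M06-2X/6-311+G(d,p)//B3LYP-D3(BJ)/def2-SVP in the gas phase.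

Back to the barrier, and to how far each level stands from the level of the geometries, in the order we used above. Going from B3LYP-D3(BJ)/def2-SVP to B3LYP-D3(BJ)/6-31G(d)//B3LYP-D3(BJ)/def2-SVP, in electronic energy in the gas phase, moves the barrier, counted from the separated molecules, by 0.4 kcal/mol: the two values count as about the same. That leaves the last pair on the board. Going from B3LYP-D3(BJ)/def2-SVP to M06-2X/6-311+G(d,p)//B3LYP-D3(BJ)/def2-SVP, in electronic energy in the gas phase, raises the barrier, counted from the separated molecules, by 3.2 kcal/mol.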